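Which of the two carbon bridges in `FC(F)(F)c1ccc([C:1]2=[CH:4][C@@H:9]3[CH:3]=[CH:8][C@H:2]2O3)cc1` leaves as an alkyne when the bicycle comes apart? The core is a six-membered carbon ring with a single oxygen bridge across it. The oxygen joins C9 and C2, the two bridgehead carbons. Between the bridgeheads run two bridges of two carbons each. One is the double bond between C1 and C4, with the aryl ring and its trifluoromethyl group on C1. The other is the double bond between C8 and C3, which carries hydrogens and nothing else. To come apart into two molecules, the bicycle has to lose a bond at each of its two ends, two in all, one bridge's worth, and it has two bridges to choose from.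

Path 2 runs `FC(F)(F)c1ccc([C:1]2=[CH:4][C@H:9]3O[C@@H:2]2[CH:8]=[CH:3]3)cc1>>FC(F)(F)c1ccc([C:1]#[CH:4])cc1.o1[cH:9][cH:3][cH:8][cH:2]1`. Here C9-C4 and C2-C1 break. The bridge between C1 and C4 leaves as the triple bond of `C#Cc1ccc(C(F)(F)F)cc1`, and the rest remains as `[cH:8]1[cH:3][cH:9]o[cH:2]1`: C9-C3 and C8-C2 rise to double bonds, C3-C8 drops to a single bond, and the oxygen stays on both bridgeheads. Path 1 runs `FC(F)(F)c1ccc([C:1]2=[CH:4][C@H:9]3O[C@@H:2]2[CH:8]=[CH:3]3)cc1>>FC(F)(F)c1ccc(-[c:1]2[cH:4][cH:9]o[cH:2]2)cc1.[CH:3]#[CH:8]`. Here C9-C3 and C2-C8 break. The bridge between C8 and C3 leaves as `C#C`, the bare alkyne, and the rest remains as `FC(F)(F)c1ccc(-[c:1]2[cH:4][cH:9]o[cH:2]2)cc1`: C9-C4 and C1-C2 rise to double bonds, C4-C1 drops to a single bond, and again the oxygen stays on both bridgeheads. Each path delivers one furan and one alkyne. What differs is which of the two products keeps the aryl ring: the alkyne on path 2, the furan on path 1. A chemist after a substituted furan reads the fork just that way.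

Bond length is one yardstick for a bond on its way out and bond order the other, and by bond order is meant the Wiberg bond order in the IAO basis, at B3LYP-D3(BJ)/def2-SVP. Three things are open. How far have the breaking bonds stretched when each path reaches its transition state? Do the two bonds of a pair move evenly? What barrier does each path show from the shared starting molecule?

Start with path 2, the route that keeps the aryl ring on the alkyne. Its saddle point shows 1.92 Å for C9-C4 and 2.41 Å for C2-C1 at the transition state of path 2. On average the two breaking bonds stand at 59% of their change in bond order, and the pair comes to a synchronicity of 0.78 at the transition state of path 2.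

Now path 1, the route that sends out the bare alkyne. The optimised structure has 2.23 Å for C9-C3 and 2.09 Å for C2-C8 at the transition state of path 1. On average the two breaking bonds stand at 60% of their change in bond order, and the pair comes to a synchronicity of 0.95 at the transition state of path 1.

Now the climb from the starting molecule to each of these structures. Energies are given in electronic energy at ωB97M-V/def2-TZVP//B3LYP-D3(BJ)/def2-SVP in the gas phase, unless something else is named, and a barrier is counted from the reactant at its lowest located minimum. On that footing, the barrier in electronic energy above the reactant at its lowest located minimum at ωB97M-V/def2-TZVP//B3LYP-D3(BJ)/def2-SVP in the gas phase on path 1, 41.6 kcal/mol, and that on path 2, 41.5 kcal/mol, are about the same. Side by side, the barrier in electronic energy above the reactant at its lowest located minimum at ωB97M-V/def2-TZVP//B3LYP-D3(BJ)/def2-SVP in the gas phase of path 2 and that of path 1 lie 0.1 kcal/mol apart, which counts as about the same. Path 2 and path 1 lie too close to name a winner.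

With both structures in hand, what sets them apart? Take the overall progress of the breaking bonds: the mean share of their change in bond order that the two breaking bonds have made at the transition state of path 1, 60%, and that at the transition state of path 2, 59%, are about the same. Take the evenness of each pair next: the synchronicity at the transition state of path 2, 0.78, is smaller than that at the transition state of path 1, 0.95. Inside path 2, the two distances differ: C9-C4 at the transition state of path 2, 1.92 Å, is shorter than C2-C1, 2.41 Å. Which of that pair has moved on? At the transition state of path 2, C2-C1 is further along than C9-C4. Inside path 1, C2-C8 at the transition state of path 1, 2.09 Å, is shorter than C9-C3, 2.23 Å. As for where the saddle point stands between starting molecule and products, the transition state is central in both paths.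

And the two product pairs? The reaction energy in electronic energy between the separate, relaxed molecules of the two sides at ωB97M-V/def2-TZVP//B3LYP-D3(BJ)/def2-SVP in the gas phase on path 1, 16.3 kcal/mol, is higher than that on path 2, 14.4 kcal/mol. One last pair of barriers comes from the geometry calculation itself: the barrier in electronic energy above the reactant at its lowest located minimum at B3LYP-D3(BJ)/def2-SVP in the gas phase on path 2, 34.6 kcal/mol, is lower than that on path 1, 36.8 kcal/mol.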